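The methyl member, as drawn: `C/[CH:2]=[CH:1]/[CH:4]=[CH:9]/CO.C[CH:8]=[O:3]>>C[C@H:2]1[CH:1]=[CH:4][C@@H:9](CO)[C@@H:8](C)[O:3]1`

The trifluoromethyl member, as drawn: `C/[CH:2]=[CH:1]/[CH:4]=[CH:9]/CO.FC(F)(F)[CH:8]=[O:3]>>C[C@H:2]1[CH:1]=[CH:4][C@@H:9](CO)[C@@H:8](C(F)(F)F)[O:3]1`

Taken from left to right as drawn, the one reaction is a hetero-Diels-Alder reaction of a diene with a heterodienophile and so is the other.

Same in both members: the left-hand side holds the diene, with its double bonds at C1-C2 and C9-C4, a methyl group on C2 and a hydroxymethyl group on C9. Beside it stands an aldehyde, with its carbon-oxygen double bond at C8-O3. The right-hand side of each member is a single molecule built around a six-membered ring, which runs O3, C2, C1, C4, C9, C8 and back to O3.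

Bond changes, good for both members. Two bonds form, C9-C8 and C2-O3, and these close the ring. What is gone is double bonds, with no pair of atoms coming apart: C9-C4, C1-C2 and C8-O3 each drops to a single bond. C4-C1 rises to a double bond.

Now the one group that is changed, and careful here: it is the group on C8, and the methyl on C2 is a different group. C8 carries a methyl group in the methyl member and a trifluoromethyl group in the trifluoromethyl member. On the left-hand side that group sits on the aldehyde carbon. On the right-hand side it sits on the ring carbon between C9 and O3. On both sides, then, it is attached directly to C8, an atom whose bonds change.

Reactants and products keep the structures optimised at B3LYP-D3(BJ)/def2-SVP, where their harmonic frequencies are computed as well; the reaction energies compared come from the single level B3LYP-D3(BJ)/def2-SVP, for the gas phase; reaction energies are ranked with their signs, the more negative being the lower, and not ranked at 1.0 kcal/mol or less apart; right-hand side less left-hand side, taken between the separate, relaxed molecules of the two sides: that is either member's reaction energy; each free energy is that of ideal gases at 1 atm and 298.15 K; two molecules end as one in both reactions: translation and rotation are given up for vibration, a loss of entropy that the free energy counts and the electronic energy does not.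

The methyl member's reaction energy in electronic energy amounts to -28.3 kcal/mol, the trifluoromethyl member's to -37.4 kcal/mol; the trifluoromethyl member's reaction energy is the lower of the two, by 9.1 kcal/mol.

Taken in free energy, the reaction energy is -7.5 kcal/mol in the methyl member's case and -16.5 kcal/mol in the trifluoromethyl member's; the trifluoromethyl member's reaction energy is the lower of the two, by 9.0 kcal/mol.

Run the trifluoromethyl member's reaction forwards and the methyl member's backwards, on paper: the energy of that exchange is the trifluoromethyl member's reaction energy less the methyl member's.

The shifts from electronic energy to free energy are +20.8 kcal/mol (the methyl member) and +20.9 kcal/mol (the trifluoromethyl member); the difference was -9.1 kcal/mol and becomes -9.0 kcal/mol: a change of 0.1 kcal/mol.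

In this class, where 479 pairs of 470 reactions are counted, by size, reaction energies shift by 18.9 kcal/mol in the median and differences change by 0.3 kcal/mol; eight in ten differences change by no more than 0.7 kcal/mol; 337 pairs can be ranked in electronic energy, and in free energy the ranking is unchanged in 317, reversed in none and lost, as too close, in 20; this pair was itself counted.

Given a further pair from this class, take the difference as it stands in electronic energy and use that value in free energy: eight pairs out of ten stay within 0.7 kcal/mol; the ranking is kept in 317 of 337 ranked pairs; for a single reaction energy the median shift is 18.9 kcal/mol, two times the difference's 0.3 kcal/mol or more; the accuracy of the harmonic treatment is not what these counts test.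

The rule, applied to this pair, misses by 0.1 kcal/mol, within the 0.7 kcal/mol allowed; the ranking is the same both times: the trifluoromethyl member lies lower in electronic energy and in free energy.

How often such an estimate holds was counted on some computed cases of the class; for further cases it may hold less often.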